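Student: If a paper quotes a barrier for this proton transfer, how does that number depend on the level at which it is evaluated?

Tutor: Let us start with the structures. The reactant is `C[N-:9]/[O+]=[CH:5]\[NH2:7]`. C5 carries one hydrogen and sits between the positively charged oxygen, to which it is drawn with a double bond, and the amino nitrogen N7. N7 holds two hydrogens, and H7 is one of them. On the other side of the oxygen stands N9, which bears a methyl group and the formal negative charge. The product is `[H]/[N:7]=[CH:5]/O[NH:9]C`. Here the former H7 is found on N9, both formal charges are gone, and N7 keeps a single hydrogen.

What has to happen in between can be read from these two drawings. N7-H7 breaks. N9-H7 forms. C5-N7 rises to a double bond, while the oxygen ends up singly bonded to both of its neighbours. It is one step, with one saddle point.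

The saddle point and the minima on both sides of it were optimised at B3LYP-D3(BJ)/def2-SVP. The other levels enter as single points on those same structures. Two questions are then open. What does each change of level do to the barrier? And how high is the barrier at each of these levels?

Before any energy, the convention: energies are given in electronic energy at B3LYP-D3(BJ)/def2-SVP in the gas phase, unless something else is named, and a barrier is counted from the minimum at the reactant end of the path.

Take the shifts, beginning with the level that shares the name of the geometry's own level. According to the calculation, in electronic energy in the gas phase, the change from B3LYP-D3(BJ)/def2-SVP to B3LYP/def2-SVP//B3LYP-D3(BJ)/def2-SVP moves the barrier, counted from the minimum at the reactant end of the path, by 0.2 kcal/mol, which counts as about the same. Turning to the remaining level, in electronic energy in the gas phase, the change from B3LYP-D3(BJ)/def2-SVP to ωB97M-V/def2-TZVP//B3LYP-D3(BJ)/def2-SVP moves the barrier, counted from the minimum at the reactant end of the path, by 0.1 kcal/mol, which counts as about the same.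

Now the barriers themselves, in the same order of levels. For the transfer of H7 from N7 to N9, the barrier in electronic energy above the minimum at the reactant end of the path in the gas phase, always with the saddle point and the minima on both sides as optimised at B3LYP-D3(BJ)/def2-SVP, comes to 0.5 kcal/mol at B3LYP-D3(BJ)/def2-SVP, 0.6 kcal/mol at B3LYP/def2-SVP and 0.6 kcal/mol at ωB97M-V/def2-TZVP.

The reaction energies belong in a paragraph of their own. At the geometry's own level, the step has a reaction energy in electronic energy between the minima at the two ends of the path at B3LYP-D3(BJ)/def2-SVP in the gas phase that comes to -30.1 kcal/mol. The next single point yields a reaction energy in electronic energy between the minima at the two ends of the path at B3LYP/def2-SVP//B3LYP-D3(BJ)/def2-SVP in the gas phase that comes to -29.7 kcal/mol. The remaining single point yields a reaction energy in electronic energy between the minima at the two ends of the path at ωB97M-V/def2-TZVP//B3LYP-D3(BJ)/def2-SVP in the gas phase that comes to -33.0 kcal/mol.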